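One bond has to be made in `C[C:2]#[N+:1][C-:6](c1ccccc1)[CH:8]=[CH2:9]>>C[C:2]1=[N:1][C:6](c2ccccc2)=[CH:8][CH2:9]1`, C2-C9, and none is drawn as breaking. The reactant is an open chain with formal charges on two neighbouring atoms: N1 carries the positive charge and C6 the negative one. C2 bears a methyl group and is triply bonded to N1, and N1 is singly bonded to C6. Besides N1, C6 carries a phenyl ring and a vinyl group, whose inner carbon is C8 and whose methylene end is C9. Along this chain, C2 and C9 stand four bonds apart. When C2-C9 forms, a ring of five atoms closes, made up of C2, N1, C6, C8 and C9. In the same step C2-N1 goes from a triple to a double bond, C8-C9 drops to a single bond, and C6-C8 rises to a double bond. The product carries no formal charges. In its new ring, C2 now bears C9 in addition to its double bond to N1, C9 is a methylene carbon joined to C2 and C8, and C6 is doubly bonded to C8.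

We have computed 42 reactions of this reaction's class ourselves and counted them into a card (a summary in numbers, counted over reactions of one class); as drawn, each of them is a 1,5-electrocyclisation of a C-vinyl nitrile ylide; these reactions all start from a C-vinyl nitrile ylide with methyl on the nitrile carbon and a second group on the carbanion carbon. Electronic energies throughout, at ωB97M-V/def2-TZVP//B3LYP-D3(BJ)/def2-SVP in the gas phase; barriers are measured from the minimum at the reactant end of the path. The card's median barrier is 8.9 kcal/mol, and eight of ten of its barriers lie between 7.8 kcal/mol and 9.3 kcal/mol. Tried on its own members, each left out in turn, the median of the others misses the calculated barrier by 0.4 kcal/mol on the mean; 98% of these estimates lie within two kcal/mol. The estimate for this reaction is 8.9 kcal/mol: the median of the members beside it. Computed for this reaction itself, the barrier is 8.9 kcal/mol. Of the card's barriers eight in ten fill a range, and this one lies inside it. The estimate came out exactly right, to the tenth; the card's mean error is 0.4 kcal/mol. At the saddle point, C2-C9 measures 2.41 Å to 2.47 Å in eight of ten of the card's reactions, 2.43 Å by the card's estimate and 2.42 Å in the calculation.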